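A: How high is the climb in `C[C:6]([CH3:5])=[C:3](C)[N-:1][N+:10]#[C:7]c1ccncc1>>C[C:6](=[CH2:5])/[C:3](C)=[N:1]\[N:10]=[CH:7]\c1ccncc1`, and where between its two ends does the saddle point lie?

B: Read the drawing with me before any energy. What class of step is this?

A: As drawn, from left to right, this step is a [1,6] shift of hydrogen from a methyl group, cis to the dipole on the far carbon of the vinyl group, to the nitrile carbon of an N-vinyl nitrile imine, giving an azine. This shift is one of two rival steps of this nitrile imine, and this calculation does not show it to beat the other, ring closure to a 4H-pyrazole.

B: Then take the atoms in turn. Where does the migrating hydrogen start?

A: H5 sits on C5, a methyl carbon attached to C6. C6 also bears a second methyl group and is double-bonded to C3. C3 carries a methyl group of its own and N1, which has the formal negative charge. N1 is joined to N10, the formally positive nitrogen, and N10 is triple-bonded to C7, which holds a pyridine ring.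

B: Which bonds change as drawn?

A: H5-C5 breaks and H5-C7 forms. C5-C6 rises to a double bond, C6-C3 drops to a single bond and C3-N1 rises to a double bond. N10-C7 is drawn triple on the left and double on the right.

B: How long are the two bonds to H5 at the saddle point?

A: The path runs from an H5-C5 distance of 1.11 Å at the reactant end of the path to an H5-C7 distance of 1.10 Å at the product end of the path. Between them, the optimised saddle point has H5-C7 at 1.41 Å and H5-C5 at 1.32 Å at the transition state. The bond orders are of Wiberg's kind, in the IAO basis and the charges are IAO charges, at B3LYP-D3(BJ)/def2-SVP.

B: How far has each bond come, then?

A: The calculation has an H5-C7 bond order of 0.40 at the transition state beside an H5-C5 bond order of 0.52. H5-C7 has covered 43% of the way to its product bond order, and H5-C5 has covered 45% of the way to its product bond order.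

B: Which of the two has come further?

A: At the transition state, H5-C5 and H5-C7 are about equally far along, and the step carries a synchronicity of 0.98 at the transition state.

B: And the chain between C5 and C7?

A: On the carbon side stand a C5-C6 bond order of 1.26 at the transition state and a C6-C3 bond order of 1.46. On the nitrogen side stand a C3-N1 bond order of 1.29 and an N10-C7 bond order of 1.90.

B: Where does that put the saddle point between reactant and product, and what shape has the path?

A: The transition state is central, and along the path the bonds change in one stage.

B: Does H5 take charge with it on the way across?

A: The calculation has H5 with a charge of 0.12 e at the reactant end of the path and H5 with a charge of 0.12 e at the transition state. Beside it stand C7 with a charge of 0.03 e at the reactant end of the path and C7 with a charge of -0.01 e at the transition state.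

B: Now the energy. How high is the climb?

A: Here the level is ωB97M-V/def2-TZVP//B3LYP-D3(BJ)/def2-SVP in the gas phase, energies are told in electronic energy and a barrier is measured from the reactant at its lowest located minimum, save where something else is named. The climb comes out as a barrier of 23.8 kcal/mol above the reactant at its lowest located minimum, in electronic energy at ωB97M-V/def2-TZVP//B3LYP-D3(BJ)/def2-SVP in the gas phase.

B: Does a continuum of acetonitrile shift that?

A: At B3LYP-D3(BJ)/def2-SVP, in electronic energy, the SMD (solvation model based on density) continuum model of acetonitrile in place of the gas phase moves the barrier, counted from the reactant at its lowest located minimum, by 0.1 kcal/mol: the two values count as about the same.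

B: And where does the step end?

A: It ends in a -29.7 kcal/mol reaction energy between the reactant and the product, each at its lowest located minimum, in electronic energy at ωB97M-V/def2-TZVP//B3LYP-D3(BJ)/def2-SVP in the gas phase.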